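Which of the two new carbon-carbon bonds is the shorter at the saddle point, and how high is the barrier to reach it?

`O(c1c(Oc2n(-c3ccccc3)nnn2)ccc(c1)/[CH:9]=[CH:3]/C(=O)c1sccc1)C.[cH:6]1[cH:2][cH:5]o[cH:4]1>>c1c(C(=O)[C@@H:3]2[C@@H:9](c3ccc(c(OC)c3)Oc3nnnn3-c3ccccc3)[C@H:4]3[CH:6]=[CH:2][C@@H:5]2O3)scc1`

In kind, the step is a Diels-Alder reaction.

Reading the labels: in the substrate, C9 and C3 are the alkene carbons. C9 carries the benzene ring with the methoxy group and the oxygen link to the tetrazole ring. C3 carries the carbonyl group with the thiophene ring. In the furan, C4 and C5 flank the oxygen, and C6 and C2 lie between them. Two bonds form: C9-C4 and C3-C5. No bond breaks. C9-C3, C4-C6 and C2-C5 each drop to a single bond, and C6-C2 becomes a double bond. In the product the furan oxygen bridges C4 and C5.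

The two alkene carbons carry different groups. Do the two new bonds look alike at the transition state? How far have the bonds of each partner changed there? Which partner hands over charge?

A note for later: GFN2-xTB provided charges and Wiberg bond orders. Both energies and geometries are those of OrbMol v2, which is a neural network potential. The potential was fitted to ωB97M-V with def2-TZVPD. Energies and geometries both carry a correction from a small network trained on related steps at the potential's target DFT level.

On the two new bonds, C3-C5 in the transition state, 2.16 Å, is longer than C9-C4, 2.03 Å. The computation gives C9-C4 with a bond order of 0.41 at the saddle point and C3-C5 with a bond order of 0.33.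

What about the bonds the partners bring with them? The alkene has C9-C3 with a bond order of 1.37. The furan ring has C4-C6 with a bond order of 1.27, C6-C2 with a bond order of 1.57 and C2-C5 with a bond order of 1.30.

Now the charge: the furan has given up electron density at the transition state, and the substrate has taken up electron density at the saddle point.

That leaves the energies.

Keep in mind: barriers are counted from the partners' complex, as gas-phase electronic energy.

How high is the step? The computation finds an activation barrier of 26.0 kcal/mol. The start is one located arrangement of the partners, in one conformer, which need not be the lowest.

And where does the step stop? It comes out with an energy of reaction of -2.4 kcal/mol from start to end of the path. The carbonyl group on the alkene lies away from the diene (exo), and the other approach is not told here.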